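Two bonds have to be made in `F/[CH:6]=[CH:9]/[CH:3]=[CH:1]/CCC[CH:4]=[CH2:8]>>F[C@H:6]1[CH2:8][C@@H:4]2CCC[C@H:1]2[CH:3]=[CH:9]1`: C1-C4 and C6-C8. No bond has to break outright. C1-C3, C9-C6 and C4-C8 each drop to a single bond, and C3-C9 rises to a double bond. C1 and C4 are linked by a chain of three methylene groups, so the new bond between them closes a ring on that chain. The product carries a five-membered ring fused to a six-membered ring, and the fluorine ends up on the six-membered ring, beside a methylene group. As drawn, from left to right, this step is an intramolecular Diels-Alder reaction. At the saddle point the ring fusion is trans.

How high is the climb to that saddle point? Anyone planning the step wants one number, yet a single saddle point can be quoted as several. Which kind of energy is being counted, and does the method or the medium move the figure?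

Unless something else is named, barriers are counted from the reactant at its lowest located minimum and given in electronic energy, in the gas phase, at ωB97M-V/def2-TZVP//B3LYP-D3(BJ)/def2-SVP. On that convention the calculation gives a 27.8 kcal/mol barrier in electronic energy above the reactant at its lowest located minimum at ωB97M-V/def2-TZVP//B3LYP-D3(BJ)/def2-SVP in the gas phase.

Now go through the kinds of energy, starting from that bare electronic figure. With zero-point energy included, the step has a 28.7 kcal/mol barrier in electronic energy with zero-point energy above the reactant at its lowest located minimum at ωB97M-V/def2-TZVP//B3LYP-D3(BJ)/def2-SVP in the gas phase.

The enthalpy of activation is the heat taken up at constant pressure in bringing the reactant to the saddle point, with zero-point and thermal motion included. The step shows a 27.2 kcal/mol barrier in enthalpy above the reactant at its lowest located minimum at ωB97M-V/def2-TZVP//B3LYP-D3(BJ)/def2-SVP in the gas phase.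

In the harmonic treatment the step has a 32.0 kcal/mol barrier in free energy (harmonic, 1 atm) above the reactant at its lowest located minimum at ωB97M-V/def2-TZVP//B3LYP-D3(BJ)/def2-SVP in the gas phase. With the low modes treated separately, the calculation puts it at a 31.0 kcal/mol barrier in free energy (low modes after Grimme, 1 atm) above the reactant at its lowest located minimum at ωB97M-V/def2-TZVP//B3LYP-D3(BJ)/def2-SVP in the gas phase. The standard state is the last setting to change, and for it the step has a 31.0 kcal/mol barrier in free energy (low modes after Grimme, 1 M) above the reactant at its lowest located minimum at ωB97M-V/def2-TZVP//B3LYP-D3(BJ)/def2-SVP in the gas phase.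

Next, keep the geometries and change the method. On the geometries optimised at B3LYP-D3(BJ)/def2-SVP, the saddle point's and those of the minima on both sides, the barrier in electronic energy above the reactant at its lowest located minimum in the gas phase comes to 23.1 kcal/mol at B3LYP-D3(BJ)/def2-SVP, 26.1 kcal/mol at B3LYP-D3(BJ)/def2-TZVP, 27.3 kcal/mol at M06-2X/def2-TZVP, 28.5 kcal/mol at ωB97X-D/6-311+G(d,p) and 27.8 kcal/mol at ωB97M-V/def2-TZVP.

Solvent comes in last, two models for each of two solvents. At B3LYP-D3(BJ)/def2-SVP, in electronic energy, a conductor-like polarizable continuum model of acetonitrile in place of the gas phase moves the barrier, counted from the reactant at its lowest located minimum, by 0.5 kcal/mol: the two values count as about the same. Likewise, at B3LYP-D3(BJ)/def2-SVP, in electronic energy, the SMD (solvation model based on density) continuum model of acetonitrile in place of the gas phase moves the barrier, counted from the reactant at its lowest located minimum, by 0.1 kcal/mol: the two values count as about the same. Next, at B3LYP-D3(BJ)/def2-SVP, in electronic energy, a conductor-like polarizable continuum model of toluene in place of the gas phase moves the barrier, counted from the reactant at its lowest located minimum, by 0.3 kcal/mol: the two values count as about the same. Finally, at B3LYP-D3(BJ)/def2-SVP, in electronic energy, the SMD (solvation model based on density) continuum model of toluene in place of the gas phase moves the barrier, counted from the reactant at its lowest located minimum, by 0.1 kcal/mol: the two values count as about the same.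

Where does the step lead? The step carries a reaction energy that comes to -36.4 kcal/mol in electronic energy between the minima at the two ends of the path at B3LYP-D3(BJ)/def2-SVP in the gas phase. The same step carries a reaction energy that comes to -41.1 kcal/mol in electronic energy between the minima at the two ends of the path at ωB97M-V/def2-TZVP//B3LYP-D3(BJ)/def2-SVP in the gas phase.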